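Four rival paths share their starting point, the diene `C/[CH:2]=[CH:4]/[CH:9]=[CH2:5]` and the imine `C/[N:1]=[CH:7]/c1ccncc1`. On the diene, C2 carries a methyl group and C5 is the methylene end, with C4 and C9 between them. On the imine, N1 carries a methyl group and C7 carries the pyridine ring. All four paths join the two ends of the diene to the two atoms of the imine double bond, and at each transition state the reacting atoms form a ring of six atoms. The changes in the old bonds are shared as well: C4-C9 rises to a double bond, while C2-C4, C9-C5 and C7-N1 each drop to a single bond. The pyridine ring stays on C7 throughout, and the methyl group stays on N1.

The paths part in two ways. One is the choice of partners for the new bonds. The ortho connection, drawn here in its endo form as `C/[CH:2]=[CH:4]/[CH:9]=[CH2:5].C/[N:1]=[CH:7]/c1ccncc1>>C[C@H:2]1[CH:4]=[CH:9][CH2:5][N:1](C)[C@H:7]1c1ccncc1`, forms C2-C7 and C5-N1, and it places the methyl-bearing C2 next to the pyridine-bearing C7 in the new ring. The meta connection, drawn in its endo form as `C/[CH:2]=[CH:4]/[CH:9]=[CH2:5].C/[N:1]=[CH:7]/c1ccncc1>>C[C@H:2]1[CH:4]=[CH:9][CH2:5][C@@H:7](c2ccncc2)[N:1]1C`, forms C5-C7 and C2-N1, and it places N1 between C2 and C7. The other is a name: each connection has an endo and an exo path with the same bonds forming, and the two give diastereomeric products, `C[C@H]1C=CCN(C)[C@H]1c1ccncc1` and `C[C@H]1C=CCN(C)[C@@H]1c1ccncc1` for the ortho connection, `C[C@H]1C=CC[C@@H](c2ccncc2)N1C` and `C[C@@H]1C=CC[C@@H](c2ccncc2)N1C` for the meta connection.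

Two measures serve below: charges are IAO charges and bond orders are Wiberg bond orders in the IAO basis, at B3LYP-D3(BJ)/def2-SVP. How far has each new bond come at its transition state? How high is each barrier, and what gap separates the paths? And what differs between the transition states themselves?

For the ortho connection in its endo form, C2-C7 stands at 26% of its change in bond order at the transition state of the endo ortho path, and C5-N1 stands at 54% of its change in bond order. The meta connection in its endo form has its own pair of values: C5-C7 stands at 36% of its change in bond order at the transition state of the endo meta path, and C2-N1 stands at 49% of its change in bond order. Moving to the exo form of that connection, C5-C7 stands at 21% of its change in bond order at the transition state of the exo meta path, and C2-N1 stands at 54% of its change in bond order. For the ortho connection in its exo form, C2-C7 stands at 18% of its change in bond order at the transition state of the exo ortho path, and C5-N1 stands at 54% of its change in bond order.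

How high does each transition state stand? Unless something else is named, barriers are counted from the separated molecules and given in electronic energy, in the gas phase, at ωB97M-V/def2-TZVP//B3LYP-D3(BJ)/def2-SVP. The calculation sets the four paths side by side, in rising order of the barrier in electronic energy above the separated molecules at ωB97M-V/def2-TZVP//B3LYP-D3(BJ)/def2-SVP in the gas phase: the exo meta path, 20.9 kcal/mol; the endo meta path, 23.0 kcal/mol, and the exo ortho path, 23.2 kcal/mol, about the same; the endo ortho path, 25.0 kcal/mol. Within the meta connection, the exo meta path is favoured over the endo meta path, of the paths computed. In the calculation, the barrier in electronic energy above the separated molecules at ωB97M-V/def2-TZVP//B3LYP-D3(BJ)/def2-SVP in the gas phase of the endo meta path lies 2.1 kcal/mol above that of the exo meta path.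

Now the transition states themselves. Which of the two new bonds has come further on the exo meta path and on the two ortho paths? At the transition state of the exo meta path, C2-N1 is further along than C5-C7. On the ortho side, C5-N1 is further along than C2-C7 at the transition state of the endo ortho path, and C5-N1 is further along than C2-C7 at the transition state of the exo ortho path.

Where on its path does each transition state stand? The transition state of the exo meta path is early, and the transition state of the exo ortho path is early. For the two endo paths, the transition state of the endo ortho path is central, and the transition state of the endo meta path is central.

The charges come next. The methylene end of the diene takes a new bond on every path. The ortho paths show C5 with a charge of -0.18 e at the transition state of the endo ortho path and C5 with a charge of -0.16 e at the transition state of the exo ortho path. The meta paths show C5 with a charge of -0.30 e at the transition state of the endo meta path and C5 with a charge of -0.32 e at the transition state of the exo meta path. The nitrogen atom also takes a new bond on every path. Its values stand as follows in the calculation, in rising order of the charge on N1 at the transition state: the endo meta path, -0.26 e; the endo ortho path, -0.22 e; the exo meta path, -0.19 e, and the exo ortho path, -0.18 e, about the same.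

Does the charge on N1 at the transition state go along with the barrier here?

Among the four paths, in three of the four pairs that differ in both, the lower barrier in electronic energy above the separated molecules at ωB97M-V/def2-TZVP//B3LYP-D3(BJ)/def2-SVP in the gas phase goes with the less negative charge on N1 at the transition state, in the other one with the more negative; in one further pair the barrier differs though that charge does not.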